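I start with the bonds, and I write the drawing down: `CC(C)/[CH:5]=[S+:6]/[O-:1].C/[CH:4]=[CH:8]\CC#N>>CC(C)[C@H:5]1[S:6][O:1][C@H:8](CC#N)[C@@H:4]1C`. Two bonds form, C5-C4 and O1-C8. C5-S6 drops to a single bond, and C4-C8 drops to a single bond. The step drawn here, read from left to right, is a 1,3-dipolar cycloaddition of a sulfine (a thiocarbonyl oxide) to an alkene. This sulfine has two forms, and this step starts from the one with the larger group on carbon across from the oxygen; its barrier and reaction energy count from that form alone.

I sort the atoms by molecule. Partner A is `CC(C)/[CH:5]=[S+:6]/[O-:1]`, which bears O1, C5 and S6, and partner B is `C/[CH:4]=[CH:8]\CC#N`, which bears C4 and C8. C5 and O1 are the two ends of partner A that take a new bond, and S6 stands between them. C5 carries the isopropyl group. In partner B, C4 carries a methyl group, and C8 carries a methylene that ends in the cyano group. The product ring has five atoms: C5, S6, O1, C8 and C4.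

The drawing leaves me with open questions. How long are the new bonds at the saddle point? How far has each one come? Does everything happen in a single stage? How high is the climb, and where does it end?

I take the geometry now. The optimised structure has C5-C4 at 2.21 Å and O1-C8 at 2.16 Å at the transition state. For comparison, I note C5-C4 at 1.55 Å at the product end of the path and O1-C8 at 1.42 Å.

How far has each new bond come? The bond orders are of Wiberg's kind, in the IAO basis and the charges are IAO charges, at B3LYP-D3(BJ)/def2-SVP. The bond order of C5-C4 at the transition state, 0.39, is larger than that of O1-C8, 0.31. C5-C4 stands at 39% of its change in bond order at the transition state, and O1-C8 stands at 32% of its change in bond order. The computed path has a synchronicity of 0.91 at the transition state.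

What about the bonds of the starting molecules? I read a bond order of 1.31 for C5-S6 at the transition state, a bond order of 1.49 for C4-C8 and a bond order of 1.13 for S6-O1.

Where on the path does this point lie? The transition state is early. And the stages? Along the path the bonds change in one stage.

Which frontier orbital pairing lies closer? The gap from the HOMO of partner A to the LUMO of partner B at B3LYP-D3(BJ)/def2-SVP, 6.4 eV, is larger than the gap from the HOMO of partner B to the LUMO of partner A at B3LYP-D3(BJ)/def2-SVP, 5.5 eV.

Now the height. Here the level is ωB97M-V/def2-TZVP//B3LYP-D3(BJ)/def2-SVP in the gas phase, energies are told in electronic energy and a barrier is measured from the separated molecules, save where something else is named. The calculation gives a barrier of 18.7 kcal/mol above the separated molecules, in electronic energy at ωB97M-V/def2-TZVP//B3LYP-D3(BJ)/def2-SVP in the gas phase.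

What does it cost to bend each partner into shape? The electronic distortion energy of partner B at B3LYP-D3(BJ)/def2-SVP in the gas phase, 8.1 kcal/mol, is smaller than that of partner A, 14.9 kcal/mol. Against that cost stands an electronic interaction energy of -15.7 kcal/mol between the two distorted partners at the transition state at B3LYP-D3(BJ)/def2-SVP in the gas phase.

Where does the step end? I arrive at a reaction energy that comes to -37.1 kcal/mol between the separate, relaxed molecules of the two sides, in electronic energy at ωB97M-V/def2-TZVP//B3LYP-D3(BJ)/def2-SVP in the gas phase.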